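`O=C[C:7]#[N+:6][S-:4].C[C:3](c1cccnc1)=[CH2:8]`

C7 carries the formyl group and a triple bond to N6. N6 carries S4, and the two are drawn with a positive and a negative charge. On the alkene, C3 carries a methyl group and a pyridyl ring, while C8 is the methylene end of the double bond. The reaction as drawn is `O=C[C:7]#[N+:6][S-:4].C[C:3](c1cccnc1)=[CH2:8]>>C[C@:3]1(c2cccnc2)[C:7](C=O)=[N:6][S:4][CH2:8]1`.

The step drawn here, read from left to right, is a 1,3-dipolar cycloaddition of a nitrile sulfide to an alkene.

What changes on paper? The two bonds that form are C7-C3 and S4-C8. C3-C8 drops to a single bond, and C7-N6 is drawn as a double bond in the product. The product holds a five-membered ring.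

What might one foresee from these structures alone? The forecaster reasoned that the formyl group would lower the empty orbital of the dipole. It expected the methyl group and the pyridyl ring on C3 to push the barrier above that of an addition to a less substituted carbon. The forecaster argued that the weakly held terminal sulfur should keep the dipole reactive. It also expected the step to release energy, since ring closure should relieve the charge separation of the dipole. The forecaster reasoned that two new sigma bonds would replace a pi bond of the alkene and the third bond of the triple bond.

How high is the barrier? Barriers are counted from the separated molecules; unless something else is named they are given in electronic energy, in the gas phase, at ωB97M-V/def2-TZVP//B3LYP-D3(BJ)/def2-SVP. For this saddle point the calculation arrives at a barrier in electronic energy above the separated molecules at ωB97M-V/def2-TZVP//B3LYP-D3(BJ)/def2-SVP in the gas phase that comes to 6.6 kcal/mol. The blind forecast of 16.0 kcal/mol for the barrier in electronic energy above the separated molecules at ωB97M-V/def2-TZVP//B3LYP-D3(BJ)/def2-SVP in the gas phase was 9.4 kcal/mol too high.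

Does that number survive a change in the kind of energy? Zero-point energy is the next term, and with it comes a barrier in electronic energy with zero-point energy above the separated molecules at ωB97M-V/def2-TZVP//B3LYP-D3(BJ)/def2-SVP in the gas phase that comes to 7.6 kcal/mol. The enthalpy of activation is the heat taken up at constant pressure in going from the starting point to the saddle point. Here the climb stands at a barrier in enthalpy above the separated molecules at ωB97M-V/def2-TZVP//B3LYP-D3(BJ)/def2-SVP in the gas phase that comes to 7.0 kcal/mol. Free energy is the next kind, with a barrier in free energy (harmonic, 1 atm) above the separated molecules at ωB97M-V/def2-TZVP//B3LYP-D3(BJ)/def2-SVP in the gas phase that comes to 21.2 kcal/mol. Treating the low modes after Grimme brings a barrier in free energy (low modes after Grimme, 1 atm) above the separated molecules at ωB97M-V/def2-TZVP//B3LYP-D3(BJ)/def2-SVP in the gas phase that comes to 21.5 kcal/mol. The choice of standard state then gives a barrier in free energy (harmonic, 1 M) above the separated molecules at ωB97M-V/def2-TZVP//B3LYP-D3(BJ)/def2-SVP in the gas phase that comes to 19.3 kcal/mol. With both choices made, the calculation has a barrier in free energy (low modes after Grimme, 1 M) above the separated molecules at ωB97M-V/def2-TZVP//B3LYP-D3(BJ)/def2-SVP in the gas phase that comes to 19.6 kcal/mol.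

From where should the count begin? The two partners also form a complex, the minimum at the reactant end of the path. From that minimum the calculation has a barrier in electronic energy above the complex of the two partners at ωB97M-V/def2-TZVP//B3LYP-D3(BJ)/def2-SVP in the gas phase that comes to 13.7 kcal/mol. The same start yields a barrier in free energy (harmonic, 1 M) above the complex of the two partners at ωB97M-V/def2-TZVP//B3LYP-D3(BJ)/def2-SVP in the gas phase that comes to 17.8 kcal/mol.

Where does the step lead? The path shows a reaction energy in electronic energy between the minima at the two ends of the path at ωB97M-V/def2-TZVP//B3LYP-D3(BJ)/def2-SVP in the gas phase that comes to -49.1 kcal/mol. The same path shows a reaction energy in electronic energy between the minima at the two ends of the path at B3LYP-D3(BJ)/def2-SVP in the gas phase that comes to -37.3 kcal/mol. The two sides show a reaction energy in electronic energy between the separate, relaxed molecules of the two sides at ωB97M-V/def2-TZVP//B3LYP-D3(BJ)/def2-SVP in the gas phase that comes to -56.3 kcal/mol. The blind forecast of -47.0 kcal/mol for the reaction energy in electronic energy between the separate, relaxed molecules of the two sides at ωB97M-V/def2-TZVP//B3LYP-D3(BJ)/def2-SVP in the gas phase was 9.3 kcal/mol too high.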